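`COC(=O)[C:7]1=[CH:9]C[CH:4]=[CH:5]1.C[N:8]=[O:3]`

The bonds at stake are C4-N8 and C9-O3, in `COC(=O)[C:7]1=[CH:9]C[CH:4]=[CH:5]1.C[N:8]=[O:3]>>COC(=O)[C:7]1=[CH:5][C@H:4]2C[C@@H:9]1[O:3][N:8]2C`. As drawn, from left to right, this step is a hetero-Diels-Alder reaction of a diene with a heterodienophile. The diene is a substituted cyclopentadiene: a five-membered ring with double bonds at C7-C9 and C4-C5, linked through the single bond C5-C7, and a methylene carbon closing the ring between C4 and C9. C7 carries the methyl ester group, and C4, C5 and C9 carry one hydrogen each. The heterodienophile is nitrosomethane, with a methyl group on N8 and a double bond N8-O3. C4-N8 forms at one end of the diene and C9-O3 at the other, placing the oxygen on the carbon beside the ester-bearing C7. No bond vanishes outright: C7-C9, C4-C5 and N8-O3 each drop to a single bond, and C5-C7 rises to a double bond. The product is a bridged bicycle with C4 and C9 as bridgeheads, each a stereocentre with one hydrogen. Three bridges link them: the methylene carbon, the pair C5 and C7, and the pair N8 and O3. The ester group stands on C7, now an alkene carbon, and N8 is a ring nitrogen bonded to O3, C4 and its methyl group. All energies are electronic energies in the gas phase; each reaction energy is taken between the separate, relaxed molecules of the two sides; both levels are run on one set of geometries, from B3LYP-D3(BJ)/def2-SVP. From B3LYP-D3(BJ)/def2-SVP to B3LYP-D3(BJ)/def2-TZVP this step's reaction energy goes from -18.8 kcal/mol to -12.4 kcal/mol; that is a shift of +6.4 kcal/mol. Among the 648 steps counted for this class, the shift has its median at +6.6 kcal/mol; +4.2 kcal/mol to +7.8 kcal/mol holds eight of ten; among those counted, this step lies inside that span. Given a further step of the class, the class's rule gives its reaction energy at B3LYP-D3(BJ)/def2-TZVP as the one at B3LYP-D3(BJ)/def2-SVP plus 6.6 kcal/mol, give or take 2.4 kcal/mol, as far as that span reaches from the median; what the margin covers is the shift's spread among the counted steps, not the error of either level. Applied to this step, the rule turns -18.8 kcal/mol into -12.2 kcal/mol (plus 6.6 kcal/mol); the value computed at B3LYP-D3(BJ)/def2-TZVP is -12.4 kcal/mol, 0.2 kcal/mol away, inside the margin.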